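`c1ccc(CC[C:8]#[CH:3])cc1.Cl[B:5](Cl)[Cl:9]`

The bonds to be made are C8-B5 and C3-Cl9, the bond to be broken is B5-Cl9, and these labels stand in the reaction as drawn: `c1ccc(CC[C:8]#[CH:3])cc1.Cl[B:5](Cl)[Cl:9]>>Cl[B:5](Cl)/[C:8](CCc1ccccc1)=[CH:3]\[Cl:9]`. The step drawn here, read from left to right, is a haloboration of an alkyne, boron and the halogen adding to one side over four centres. The alkyne `[CH:3]#[C:8]CCc1ccccc1` is terminal: C3 carries a hydrogen atom, and C8 carries a chain of two methylene groups that ends in a phenyl ring. Boron trichloride, `Cl[B:5](Cl)[Cl:9]`, has three chlorine atoms on B5, and Cl9 is the chlorine that passes to C3. The link C8-C3 is drawn as a triple bond in the alkyne and as a double bond in the product `[Cl:9]/[CH:3]=[C:8](/CCc1ccccc1)[B:5](Cl)Cl`. In that product, C8 is the carbon that bears boron, and it also bears the chain, with no hydrogen atom. The terminal carbon C3 bears Cl9 and its hydrogen atom. B5 now has two chlorine atoms and C8 as its three neighbours. As drawn, B5 and Cl9 lie cis across the double bond, and the chain on C8 lies trans to Cl9. The geometries are those optimised in the gas phase, and a solvent model enters by single-point energies on them; one level serves throughout, B3LYP-D3(BJ)/def2-SVP, and the energies are electronic; the zero of every barrier is the separated molecules. This step's barrier is 10.2 kcal/mol in the gas phase and 6.8 kcal/mol in a conductor-like polarizable continuum model of acetonitrile; that makes a shift of -3.4 kcal/mol. Across the 56 steps counted in this class, the same change of medium shifts the barrier by -3.3 kcal/mol in the median, and by -5.6 kcal/mol to -1.0 kcal/mol in eight of ten; this step belongs to those counted and lies within that span. Turning to a further step of this class, the barrier in the conductor-like model of acetonitrile is estimated as the one in the gas phase less 3.3 kcal/mol; the margin that goes with the estimate is 2.3 kcal/mol, the farthest that the span runs from its median; the margin speaks of the shift alone and leaves open whether the continuum model is right; at 2.3 kcal/mol the margin is over half of the median's 3.3 kcal/mol: the rule says which way the barrier shifts rather than how far. With this step's own numbers the rule reads 10.2 kcal/mol less 3.3 kcal/mol, or 6.9 kcal/mol; the calculation in the conductor-like model of acetonitrile gives 6.8 kcal/mol; the gap, 0.1 kcal/mol, lies inside the margin; had nothing been taken off, 3.4 kcal/mol would lie between the two.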